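`O=[N+]([O-])[c:3]1nc[cH:7][n:6][n:9]1.CC(C)(C)C[C:8]#[CH:2]`

On the board we have a nitro group on C3 of the ring at the left, and at the right an alkyne whose C8 carries a methylene capped by a tert-butyl group, while C2 carries a hydrogen: `O=[N+]([O-])[c:3]1nc[cH:7][n:6][n:9]1.CC(C)(C)C[C:8]#[CH:2]>>CC(C)(C)C[c:8]1[cH:7]cn[c:3]([N+](=O)[O-])[cH:2]1.[N:6]#[N:9]`. C3 stands between N9 and a second ring nitrogen. C7 bears a hydrogen and is bonded to N6, and N6 is bonded to N9. Partner A is `O=[N+]([O-])[c:3]1nc[cH:7][n:6][n:9]1`, which bears C3, N6, C7 and N9, and partner B is `[CH:2]#[C:8]CC(C)(C)C`, which bears C2 and C8.

Now we read the changes off the drawing. Two bonds form, C3-C2 and C7-C8, and two break, C3-N9 and N6-C7. The nitro-bearing C3 meets the terminal C2, and C7 meets C8, the alkyne carbon with the side chain. N6 and N9 end up as dinitrogen. As drawn, from left to right, this step is a Diels-Alder reaction of a triazine or pyridazine with an alkyne in which dinitrogen leaves in the same kinetic step. From the saddle point the path followed at this level leads down to the aromatic ring and dinitrogen and passes the bicyclic adduct's geometry without stopping at a minimum.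

That leaves us several open questions. How long are these four bonds at the saddle point, how far has each come, and which partner gives electrons? The optimised saddle point has C3-C2 at 2.11 Å and C7-C8 at 2.25 Å and C3-N9 at 1.38 Å and N6-C7 at 1.38 Å at the transition state. The two ring bonds that must break start out at a C3-N9 distance of 1.32 Å at the reactant end of the path and an N6-C7 distance of 1.33 Å.

To put a figure on progress we need a yardstick, and the bond orders are of Wiberg's kind, in the IAO basis and the charges are IAO charges, at B3LYP-D3(BJ)/def2-SVP. For the new bonds, C3-C2 stands at 26% of its change in bond order at the transition state, and C7-C8 stands at 21% of its change in bond order. Over in the ring, C3-N9 stands at 17% of its change in bond order, and N6-C7 stands at 14% of its change in bond order. What about the sequence of events? Along the path C3-C2 changes before C3-N9, and along the path C7-C8 changes before N6-C7. Where does the saddle point lie between the two ends? On average the four forming and breaking bonds stand at 19% of their change in bond order at the transition state, and this is an early transition state. The path runs in two stages through a single transition state, with no minimum between them.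

Which way does charge travel as the partners meet? In the calculation, partner B has given up 0.13 e of charge at the transition state, and partner A has taken up 0.13 e of charge at the transition state. We can set the frontier orbitals beside that: the gap from the HOMO of partner A to the LUMO of partner B at B3LYP-D3(BJ)/def2-SVP, 8.5 eV, is larger than the gap from the HOMO of partner B to the LUMO of partner A at B3LYP-D3(BJ)/def2-SVP, 4.1 eV.

How high is the climb? We fix our convention here: here the level is ωB97X-D/def2-TZVP//B3LYP-D3(BJ)/def2-SVP in the gas phase, energies are told in electronic energy and a barrier is measured from the separated molecules, save where something else is named. The calculation gives a barrier of 22.7 kcal/mol above the separated molecules, in electronic energy at ωB97X-D/def2-TZVP//B3LYP-D3(BJ)/def2-SVP in the gas phase.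

What does it cost to bend each partner into shape, and what comes back once they interact? The 23.5 kcal/mol of electronic energy to distort partner A, the 11.0 kcal/mol of electronic energy to distort partner B and the electronic interaction energy of -18.9 kcal/mol between them add up to the barrier of 15.6 kcal/mol in electronic energy above the separated molecules at B3LYP-D3(BJ)/def2-SVP in the gas phase.

Where does the step end, with the new ring and dinitrogen apart? The computed answer is a -107.9 kcal/mol reaction energy between the separate, relaxed molecules of the two sides, in electronic energy at ωB97X-D/def2-TZVP//B3LYP-D3(BJ)/def2-SVP in the gas phase.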